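Notes to self, starting with what the drawing puts around the reacting atoms: `CO[C@]1(C)C[C@H:8]2[CH:7]=[CH:6][C@@H:2]1[C:4](=O)[O:9]2>>O=[C:4]=[O:9].CO[C@]1(C)C[CH:8]=[CH:7][CH:6]=[CH:2]1`. As drawn, from left to right, this step is a retro-Diels-Alder loss of carbon dioxide from the bicyclic adduct of a 2-pyrone and an alkene. C2 and C8 are the bridgeheads, each with one hydrogen, joined by three bridges of two atoms each. One bridge is the alkene, C6 and C7. One is the ester, with its carbonyl carbon C4 on C2 and its ring oxygen O9 on C8. The third has the carbon bearing the methoxy and methyl groups on C2 and a methylene group on C8. Two bonds break: C2-C4 and C8-O9. C4 leaves with O9 and its carbonyl oxygen as carbon dioxide, and O9-C4 rises to a double bond. The other product is a six-membered carbon ring, in which C2-C6 rises to a double bond, C7-C8 rises to a double bond, and C6-C7 drops to a single bond. Every barrier here is an electronic energy at B3LYP-D3(BJ)/def2-SVP; nothing was optimised in a solvent model: the gas-phase geometries are kept, and the energy in such a model is computed on them as they are; barriers are heights above the reactant at its lowest located minimum. In the gas phase this step's barrier is 31.3 kcal/mol; in a conductor-like polarizable continuum model of acetonitrile it is 29.2 kcal/mol; that makes a shift of -2.1 kcal/mol. Among the steps counted for the class, 400 in all, the shifts centre on a median of -1.8 kcal/mol, with eight of ten inside -2.4 kcal/mol to -0.8 kcal/mol; this step, itself counted, lies within that span. Turning to a further step of this class, take 1.8 kcal/mol off the value in the gas phase, and the result estimates that step's barrier in the conductor-like model of acetonitrile, the margin being 1.0 kcal/mol, the farthest that the span runs from its median; the margin tells how well the one medium's barrier can stand in for the other's, nothing on the continuum model's accuracy; with 1.0 kcal/mol of margin on 1.8 kcal/mol, eight cases of ten share the sign of the shift, while its size runs from -2.4 kcal/mol to -0.8 kcal/mol. Carried out on this step, the rule gives 31.3 kcal/mol less 1.8 kcal/mol, that is 29.5 kcal/mol, while the conductor-like model of acetonitrile gives 29.2 kcal/mol; the two lie 0.3 kcal/mol apart, inside the margin; the barrier in the gas phase, left as it is, lies 2.1 kcal/mol from the value computed in the conductor-like model of acetonitrile. With the geometries unchanged, a better level, ωB97M-V/def2-TZVP, gives this step a gas-phase barrier of 38.3 kcal/mol.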